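In `C[N-:5][N+:8]#[C:4]C(F)(F)F` a methyl group sits on N5 and a trifluoromethyl group on C4, with N8 standing between these two atoms. In `NC(=O)[CH:7]=[CH2:2]` C2 is a terminal methylene carbon, and C7 bears a hydrogen and a carboxamide group. The product side is the single molecule `C[N:5]1[N:8]=[C:4](C(F)(F)F)[CH2:2][C@@H:7]1C(N)=O`. As drawn, from left to right, this step is a 1,3-dipolar cycloaddition of a nitrile imine to an alkene. In the nitrile imine, N5 carries the formal negative charge and N8 the formal positive charge, and N8 is triply bonded to C4. The second reactant is a neutral alkene with its double bond between C2 and C7. Two bonds form, C4-C2 and N5-C7, and none breaks. The new bonds close a five-membered ring made up of N5, N8, C4, C2 and C7. The C2-C7 bond drops to a single bond. C4-N8 is drawn as a double bond in the product, which has no formal charge on N5 or N8. C7 is a stereocentre in the product, drawn with one configuration, and its neighbours are N5, C2, the carboxamide carbon and a hydrogen. The comparison is of electronic energies in the gas phase; both levels are run on one set of geometries, from B3LYP-D3(BJ)/def2-SVP; by reaction energy is meant the difference between the separate, relaxed molecules of the two sides. For this step the calculation gives a reaction energy of -71.4 kcal/mol at B3LYP-D3(BJ)/def2-SVP and of -63.7 kcal/mol at B3LYP-D3(BJ)/def2-TZVP: a shift of +7.7 kcal/mol. Within the class, over 323 counted steps, the median shift is +6.8 kcal/mol, with eight of ten between +5.8 kcal/mol and +9.1 kcal/mol; among those counted, this step lies inside that span. On a further step of the class, its reaction energy at B3LYP-D3(BJ)/def2-SVP plus 6.8 kcal/mol stands for the one at B3LYP-D3(BJ)/def2-TZVP, give or take 2.3 kcal/mol, as far as that span reaches from the median; such a margin covers the move from one level to the other and says nothing of the error left at the second. Worked on this step, -71.4 kcal/mol plus 6.8 kcal/mol makes -64.6 kcal/mol, where B3LYP-D3(BJ)/def2-TZVP gives -63.7 kcal/mol; the difference, 0.9 kcal/mol, is inside the margin. On the same geometries the more reliable ωB97M-V/def2-TZVP gives this step a reaction energy of -75.9 kcal/mol.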